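In the azide `Clc1ccc([N:3]=[N+:5]=[N-:4])cc1`, the chain of three nitrogens runs N3, N5, N4. N3 carries a phenyl ring with a chlorine at the opposite position, N5 in the middle carries the formal plus charge, and N4 at the other end has no substituent and carries the formal minus charge. The partner is methyl vinyl ether, `CO[CH:7]=[CH2:8]`, a two-carbon alkene. C7 carries one hydrogen and the methoxy group, bonded through its oxygen, and C8 is a plain methylene end with two hydrogens. When the two molecules react, the ends of the nitrogen chain join the ends of the alkene: N3-C8 forms between the aryl-bearing nitrogen and the methylene carbon, and N4-C7 forms between the unsubstituted nitrogen and the methoxy-bearing carbon. In the same step, C8-C7 drops to a single bond and N3-N5 drops to a single bond. The product `CO[C@H:7]1[N:4]=[N:5][N:3](c2ccc(Cl)cc2)[CH2:8]1` has a new ring of five atoms and carries no formal charges.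

Of this reaction's class 33 reactions are computed by us and summarised on a card (the numbers of one class's reactions, counted together); each is, as drawn, a 1,3-dipolar cycloaddition of an azide to an alkene; all of them pair an azide with a monosubstituted alkene; the card takes, of each reaction, the path that bonds the substituted carbon of the alkene to the terminal nitrogen of the azide. Electronic energies throughout, at ωB97M-V/def2-TZVP//B3LYP-D3(BJ)/def2-SVP in the gas phase; barriers are measured from the separated molecules. On the card the middle eight tenths of the barriers run from 16.0 kcal/mol to 23.8 kcal/mol, around a median of 18.4 kcal/mol. Tried on its own members, each left out in turn, the median of the others misses the calculated barrier by 2.7 kcal/mol on the mean; 45% of these estimates lie within two kcal/mol. Left out in its turn, this reaction is given 18.4 kcal/mol. For this reaction the calculation gives a barrier of 23.7 kcal/mol. The range of eight in ten of the card's barriers has this one at its upper edge, within 0.1 kcal/mol of that end. The estimate missed by 5.3 kcal/mol, too low; that is larger than the card's mean error of 2.7 kcal/mol. At the saddle point, N3-C8 spans 2.03 Å to 2.17 Å over the card's middle eight tenths, is estimated at 2.11 Å and calculated at 2.12 Å; N4-C7 spans 2.13 Å to 2.25 Å over the card's middle eight tenths, is estimated at 2.20 Å and calculated at 2.16 Å. Of the two forming bonds, estimate and calculation have the same one as the longer: N4-C7.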